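`COC(=O)[CH2:8][C:4]1([O:7][C:5](SC)=[S:2])CCC1`

You keep saying "the barrier" of this step, but how high is it, when one saddle point can be quoted as several numbers?

Let us start from the drawing. C4 is a carbon of a four-membered ring, and it carries O7. O7 leads to C5, which bears the thiocarbonyl sulfur S2 and a methylthio group. Next to C4 sits C8, which carries H8 and the methyl ester group. The step is `COC(=O)[CH2:8][C:4]1([O:7][C:5](SC)=[S:2])CCC1>>COC(=O)[CH:8]=[C:4]1CCC1.CS[C:5](=[O:7])[SH:2]`. The H8-S2 bond forms. The H8-C8 and C4-O7 bonds break. C8-C4 rises to a double bond, O7-C5 gains double-bond character, and C5-S2 drops to a single bond. The reacting atoms form a ring of six atoms at the transition state, where the methyl ester's carbonyl group is s-cis to the forming C8-C4 double bond. The step drawn here, read from left to right, is a Chugaev elimination.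

From these structures one would expect the tertiary carbon C4 to give up O7 with some ease. The forecaster reasoned that the ester group should acidify H8. The forecaster thought the exocyclic double bond on the four-membered ring would add a cost. The forecaster expected the reaction to be uphill, with the conjugated ester product helping and the double bond on the four-membered ring hurting.

Now for numbers. What follows is electronic energy at ωB97M-V/def2-TZVP on geometries from B3LYP-D3(BJ)/def2-SVP in the gas phase, with each barrier counted from the reactant at its lowest located minimum, wherever nothing else is named. For this saddle point the calculation gives a barrier of 39.2 kcal/mol at ωB97M-V/def2-TZVP//B3LYP-D3(BJ)/def2-SVP in the gas phase, in electronic energy, above the reactant at its lowest located minimum. On the height of the climb, the blind forecast of 33.0 kcal/mol for the barrier in electronic energy above the reactant at its lowest located minimum at ωB97M-V/def2-TZVP//B3LYP-D3(BJ)/def2-SVP in the gas phase lies 6.2 kcal/mol under the calculated value.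

Now walk from the bare electronic energy through the other kinds of energy. Next comes a barrier of 34.6 kcal/mol at ωB97M-V/def2-TZVP//B3LYP-D3(BJ)/def2-SVP in the gas phase, in electronic energy with zero-point energy, above the reactant at its lowest located minimum. After that stands a barrier of 34.7 kcal/mol at ωB97M-V/def2-TZVP//B3LYP-D3(BJ)/def2-SVP in the gas phase, in enthalpy, above the reactant at its lowest located minimum. Free energy enters with a barrier of 33.6 kcal/mol at ωB97M-V/def2-TZVP//B3LYP-D3(BJ)/def2-SVP in the gas phase, in free energy (harmonic, 1 atm), above the reactant at its lowest located minimum.

The treatment of low modes after Grimme places each vibration's entropy between that of a harmonic oscillator and that of a free rotor, closer to the rotor the softer the vibration, while zero-point energy and enthalpy stay harmonic. That treatment yields a barrier of 34.0 kcal/mol at ωB97M-V/def2-TZVP//B3LYP-D3(BJ)/def2-SVP in the gas phase, in free energy (low modes after Grimme, 1 atm), above the reactant at its lowest located minimum. Its change of standard state brings a barrier of 34.0 kcal/mol at ωB97M-V/def2-TZVP//B3LYP-D3(BJ)/def2-SVP in the gas phase, in free energy (low modes after Grimme, 1 M), above the reactant at its lowest located minimum.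

Turning to the method, on the geometries optimised at B3LYP-D3(BJ)/def2-SVP, the saddle point's and those of the minima on both sides, the barrier in electronic energy above the reactant at its lowest located minimum in the gas phase comes to 33.2 kcal/mol at B3LYP-D3(BJ)/def2-SVP, 31.2 kcal/mol at B3LYP-D3(BJ)/def2-TZVP, 40.1 kcal/mol at M06-2X/6-311+G(d,p), 39.1 kcal/mol at ωB97X-D/def2-SVP and 39.2 kcal/mol at ωB97M-V/def2-TZVP.

The medium is the last thing to vary. At B3LYP-D3(BJ)/def2-SVP, in electronic energy, a conductor-like polarizable continuum model of acetonitrile in place of the gas phase lowers the barrier, counted from the reactant at its lowest located minimum, by 1.9 kcal/mol.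

Where does the step lead? The path ends on an 8.7 kcal/mol reaction energy at ωB97M-V/def2-TZVP//B3LYP-D3(BJ)/def2-SVP in the gas phase, in electronic energy, between the minima at the two ends of the path. The calculation also holds a 14.3 kcal/mol reaction energy at ωB97M-V/def2-TZVP//B3LYP-D3(BJ)/def2-SVP in the gas phase, in electronic energy, between the separate, relaxed molecules of the two sides. The blind forecast of 6.0 kcal/mol for the reaction energy in electronic energy between the separate, relaxed molecules of the two sides at ωB97M-V/def2-TZVP//B3LYP-D3(BJ)/def2-SVP in the gas phase lies 8.3 kcal/mol under the calculated value.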